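Let us start with what stands on the board: `C[C:6]1=[C:2](c2ccc(Cl)cc2)[N:1](C)[C:9](=[O:5])[C:7]1=O>>C[C:6](/[C:2](c1ccc(Cl)cc1)=[N:1]/C)=[C:7]=O.[C-:9]#[O+:5]`. On the left we have a five-membered ring of N1, C2, C6, C7 and C9. N1 carries a methyl group. C2, its neighbour in the ring, carries a chlorophenyl ring, and C6 carries the other methyl group. C2 and C6 are joined by a double bond. C9 stands between N1 and C7 and holds O5 as a carbonyl oxygen; C7 holds a carbonyl oxygen of its own, so the ring has two carbonyl carbons side by side.

As drawn, from left to right, this step is a loss of carbon monoxide from a pyrrole-2,3-dione to an imidoylketene.

Now we read the right side. C9 and O5 stand there as carbon monoxide, a molecule of their own, and the five-membered ring is gone. An open chain runs from N1 through C2 and C6 to C7, and C7 keeps its oxygen. The methyl group stays on N1, the chlorophenyl ring on C2, the other methyl group on C6. Two bonds break, N1-C9 and C9-C7, and both of them are bonds to C9. Reading the drawing across, N1-C2 rises to a double bond, C7-C6 rises to a double bond, C9-O5 rises to a triple bond, and C6-C2 drops to a single bond.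

Three things stay open for us at the board: where the transition state lies, how far the bond changes have come there, and how high it stands. We need two conventions for the path. Barriers are counted from the minimum at the reactant end of the path; unless something else is named they are given in electronic energy, in the gas phase, at B3LYP-D3(BJ)/def2-SVP. Also, by bond order is meant the Wiberg bond order in the IAO basis. The path runs in one stage.

We watch C9 and its two neighbours, N1 and C7: 3% into the stretch of the path in which the bonds change, the electronic energy at B3LYP-D3(BJ)/def2-SVP in the gas phase stands at 11.3 kcal/mol above the minimum at the reactant end of the path; N1-C9 is 1.41 Å long (bond order 1.09), C9-C7 is 1.72 Å long (0.78).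

Where does the transition state lie? The transition state lies at 58% of the stretch of the path in which the bonds change.

How far have the bond changes come there? Judged by how far the bond changes have come at the transition state, 74% on average (under 40% early, over 60% late), the transition state is late; the per cent of the stretch says where it lies on the way, which is another measure.

And how high does it stand? We find a 50.5 kcal/mol barrier in electronic energy above the minimum at the reactant end of the path at B3LYP-D3(BJ)/def2-SVP in the gas phase, and right beside it stands a 47.7 kcal/mol barrier in electronic energy above the minimum at the reactant end of the path at ωB97M-V/def2-TZVP//B3LYP-D3(BJ)/def2-SVP in the gas phase.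

Then we return to C9 and its neighbours N1 and C7: 99% into the stretch of the path in which the bonds change, the electronic energy at B3LYP-D3(BJ)/def2-SVP in the gas phase stands at 46.1 kcal/mol above the minimum at the reactant end of the path; N1-C9 is 2.50 Å long (bond order 0.11), C9-C7 is 2.81 Å long (0.03). The point at 99% of that stretch is not the path's end: its energy stands 4.5 kcal/mol above the minimum at the product end of the path. The calculation gives a reaction energy in electronic energy between the minima at the two ends of the path at B3LYP-D3(BJ)/def2-SVP in the gas phase that comes to 41.6 kcal/mol. B3LYP-D3(BJ)/def2-SVP puts this step's reaction energy too high: on the same geometries ωB97M-V/def2-TZVP gives +32.4 kcal/mol.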